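`C1(N(c2cn[c:5](nc2)[NH:7][C:6]([c:2]2[o:1]cc[c:4]2C)=[O:3])C(c2c1cccc2)=O)=O`

I start with the rings. A furan holds a methyl group on C4, and its C2, beside O1, carries the carbonyl carbon C6. C6 bonds to O3 and to N7. N7 holds H7 and C5, a carbon of a pyrimidine with a ring nitrogen on each side of C5. Opposite C5, the pyrimidine bears a phthalimide through its imide nitrogen. Here is the molecule: `C1(N(c2cn[c:5](nc2)[NH:7][C:6]([c:2]2[o:1]cc[c:4]2C)=[O:3])C(c2c1cccc2)=O)=O`

The neural network potential OrbMol v2 supplied geometries and energies. I look for the bond that turns, and it is C6-N7. The carbonyl side stays put while N7 carries C5 and H7 round. The step is a rotation about the bond from carbon to nitrogen in an N-aryl amide.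

The forecaster saw the kind of step, the drawing and a short note on the start, and no number. It read the start as the usual secondary amide arrangement, with C5 beside O3, H7 reaching towards the furan for a weak contact with O1, and the pyrimidine lying flat with the amide at the price of some repulsion between O3 and a ring nitrogen. It reasoned that the lone pair on N7 was pulled by the carbonyl and also by the electron-poor pyrimidine, which the phthalimide made poorer still, while the furan donated into the carbonyl. It concluded that the partial double bond C6-N7 was weakened, and it placed the barrier below those of simple amides and somewhat below ordinary anilides. At the transition state it pictured the lone pair leaving the carbonyl while still delocalizing into the pyrimidine, which it took to lengthen the axis. For the end it saw H7 beside O3 and the pyrimidine facing the furan, with the contact to O1 lost, crowding added and the rings twisting somewhat. It judged that relief of the repulsion between O3 and the ring nitrogen kept this penalty smaller than for ordinary anilides, and it committed to an end form lying above the start.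

Now I turn to the calculation. OrbMol v2 aims to copy ωB97M-V with def2-TZVPD. I follow the atoms first. C5 and H7 trade places: C5 is on the side of O3 at the start, H7 at the end. The torsion O3-C6-N7-H7 is about 180° at the start, 114° at the saddle point and about 15° at the end. The torsion O3-C6-N7-C5 goes from about 0° at the start to -102° in the transition structure and to about -145° at the end. At the transition state C5 and H7 straddle the carbonyl plane and lean away from O3.

I keep reading. C6-N7 stands at 1.44 Å at the saddle, against 1.39 Å at the start and 1.39 Å at the end. The guess for the axis at the saddle point, 1.43 Å, came out 0.01 Å too short. C6-O3 is 1.21 Å at the start, 1.20 Å in the transition state and 1.21 Å at the end. At the start the total of the bond angles around N7 is 360°, at the saddle point about 350°, at the end 358°. Only one of the two paths over the top was calculated. The contact H7···O1 is 2.2 Å at the start, 2.8 Å at the saddle point and 3.7 Å at the end. At the start the departure from flat about C2-C6 is about 0°, at the saddle point about 0°, at the end about 30°.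

Energy comes last. Barriers start from the starting minimum, in gas-phase electronic energy. The path makes a climb of 9.0 kcal/mol to the saddle point. The path started from one starting conformer. On the barrier the forecaster named 12.5 kcal/mol, which is 3.5 kcal/mol too high. The second minimum sits 1.5 kcal/mol above the first, leaving a return barrier of 7.5 kcal/mol. On the end minus the start the forecaster offered 3.0 kcal/mol, which is 1.5 kcal/mol too high.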